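The groups around the reacting atoms can be read from the reaction as drawn: `O=[C:10]1[O:2][C@@H:4]2[CH:6]=[CH:8][C@@:9]1(C(F)(F)F)[C:7](c1cccs1)=[CH:11]2>>O=[C:10]=[O:2].FC(F)(F)[c:9]1[cH:8][cH:6][cH:4][cH:11][c:7]1-c1cccs1`. The step drawn here, read from left to right, is a retro-Diels-Alder loss of carbon dioxide from the bicyclic adduct of a 2-pyrone and an alkyne. C9 carries a trifluoromethyl group and is bonded to the lactone carbonyl carbon C10, to C8 and to C7. C7 carries a thienyl group, joined through the thiophene carbon next to sulfur, and is drawn double to C11. C4, the other bridgehead, carries one hydrogen and is bonded to the ring oxygen O2, to C6 and to C11. Between C4 and C9 run three two-atom bridges: the lactone unit O2-C10, the alkene C6-C8 and the alkene C7-C11. The right side holds two molecules. One is carbon dioxide, `O=[C:10]=[O:2]`, made up of C10, O2 and the carbonyl oxygen. The other is `FC(F)(F)[c:9]1[cH:8][cH:6][cH:4][cH:11][c:7]1-c1cccs1`, a benzene whose ring is C9, C8, C6, C4, C11 and C7, with its two substituents on the neighbouring ring carbons C9 and C7. Two bonds break: C9-C10 and C4-O2. No pair of atoms unbonded on the left is bonded on the right. O2-C10 rises to a double bond. C9-C8, C9-C7, C6-C4 and C4-C11, drawn single in the bicycle, are bonds of the benzene ring on the product side, as are C8-C6 and C7-C11, drawn double. Only the level of the energy changes: the geometries are those of B3LYP-D3(BJ)/def2-SVP; a reaction energy is the difference between the separate, relaxed molecules of the two sides; all energies are electronic energies in the gas phase. For this step the calculation gives a reaction energy of -49.2 kcal/mol at B3LYP-D3(BJ)/def2-SVP and of -46.1 kcal/mol at ωB97M-V/def2-TZVP, a shift of +3.1 kcal/mol. Within the class, over 367 counted steps, the median shift is +3.6 kcal/mol and eight of ten fall between +3.0 kcal/mol and +4.4 kcal/mol; this step is among those counted and lies inside that span. Given a further step of the class, the class's rule gives its reaction energy at ωB97M-V/def2-TZVP as the one at B3LYP-D3(BJ)/def2-SVP plus 3.6 kcal/mol, allowing 0.8 kcal/mol (how far the span above reaches from its median); such a margin covers the move from one level to the other and says nothing of the error left at the second. On this step: -49.2 kcal/mol plus 3.6 kcal/mol gives -45.6 kcal/mol; at ωB97M-V/def2-TZVP the calculation gives -46.1 kcal/mol; 0.5 kcal/mol apart, inside the margin.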